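The drawn step `C/[CH:3]=[N+:9]1/CCC(=O)[N-:6]1.N#CC[N:5]=[CH2:8]>>C[C@H:3]1[N:9]2CCC(=O)[N:6]2[CH2:8][N:5]1CC#N` places a methyl group and one hydrogen on C3, which is doubly bonded to the positively charged ring nitrogen N9; the negatively charged N6 stands next to a carbonyl group, N5 bears a cyanomethyl group, and C8 is a methylene end with two hydrogens. As drawn, from left to right, this step is a 1,3-dipolar cycloaddition of an azomethine imine to an imine. Partner A is `C/[CH:3]=[N+:9]1/CCC(=O)[N-:6]1`, which bears C3, N6 and N9, and partner B is `[CH2:8]=[N:5]CC#N`, which bears N5 and C8.

The product holds two five-membered rings that share a nitrogen-nitrogen bond. C3-N5 forms, N6-C8 forms as well, C3-N9 drops to a single bond, and N5-C8 drops to a single bond. What does the path look like between these two ends? Along the path the bonds change in one stage. The saddle point is an endo transition state with a single imaginary frequency of 404i cm-1.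

How long are the new contacts there? The optimised structure has C3-N5 at 2.02 Å and N6-C8 at 2.02 Å at the transition state. For comparison, the product end of the path has C3-N5 measuring 1.48 Å at the product end of the path and N6-C8 measuring 1.45 Å.

How far has each bond come? Charges are IAO charges and bond orders are Wiberg bond orders in the IAO basis, at B3LYP-D3(BJ)/def2-SVP. The new contacts have a C3-N5 bond order of 0.42 at the transition state and an N6-C8 bond order of 0.43, while the bonds drawn double in the reactants have a C3-N9 bond order of 1.34 and an N5-C8 bond order of 1.47. C3-N5 has covered 43% of the way to its product bond order, and N6-C8 has covered 44% of the way to its product bond order. At the transition state, N6-C8 and C3-N5 are about equally far along, and this is a central transition state.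

Which partner gives electrons? In the frontier orbitals, the gap from the HOMO of partner B to the LUMO of partner A at B3LYP-D3(BJ)/def2-SVP, 6.4 eV, is larger than the gap from the HOMO of partner A to the LUMO of partner B at B3LYP-D3(BJ)/def2-SVP, 4.8 eV. At the saddle point, partner A has given up 0.08 e of charge at the transition state, and partner B has taken up 0.08 e of charge at the transition state. The reacting nitrogen of partner A carries -0.38 e on N6 at the reactant end of the path and -0.29 e on N6 at the transition state.

How high is the climb, and where does the step end? Unless something else is named, an energy here is a free energy (harmonic, 1 M) at ωB97M-V/def2-TZVP on geometries from B3LYP-D3(BJ)/def2-SVP in the gas phase and a barrier is counted from the separated molecules. The calculation gives a 20.0 kcal/mol barrier in free energy (harmonic, 1 M) above the separated molecules at ωB97M-V/def2-TZVP//B3LYP-D3(BJ)/def2-SVP in the gas phase. The step closes with a reaction energy that comes to -17.5 kcal/mol in free energy (harmonic, 1 M) between the separate, relaxed molecules of the two sides at ωB97M-V/def2-TZVP//B3LYP-D3(BJ)/def2-SVP in the gas phase.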